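In `C/[N:9]=[N+:7](\C)[N-:5]C(=O)C(F)(F)F.COC(=O)[CH:4]=[CH2:3]>>COC(=O)[C@@H:4]1[N:9](C)[N:7](C)[N:5](C(=O)C(F)(F)F)[CH2:3]1`, N9-C4 and N5-C3 are the new bonds, N9-N7 drops to a single bond, and C4-C3 drops to a single bond.

The step drawn here, read from left to right, is a 1,3-dipolar cycloaddition of an azimine to an alkene.

What is the molecule that brings the nitrogens? It is `C/[N:9]=[N+:7](\C)[N-:5]C(=O)C(F)(F)F`, an open chain of three nitrogens, N9, N7 and N5. N7 bears the formal positive charge and N5 the formal negative charge. N9 and N7 each carry a methyl group, and N5 carries a trifluoroacetyl group.

What does the other molecule bring? It is `COC(=O)[CH:4]=[CH2:3]`, with its double bond between C4 and C3. C4 bears a methoxycarbonyl group and one hydrogen, and C3 is a methylene end.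

What stands on the right-hand side? There is one molecule, `COC(=O)[C@@H:4]1[N:9](C)[N:7](C)[N:5](C(=O)C(F)(F)F)[CH2:3]1`, with a five-membered ring of three nitrogens and two carbons. Every bond of that ring is drawn single.

Where do the groups end up? The methoxycarbonyl group stands on the ring carbon bonded to N9, and the trifluoroacetyl group stands on the ring nitrogen bonded to C3.

What becomes of the charges and of C4? N7 and N5 carry no formal charge on the product side. C4 is drawn there as a stereocentre, with one configuration given.

Energies, geometries and harmonic frequencies alike come from B3LYP-D3(BJ)/def2-SVP, gas phase; in this class two molecules become one; each reaction energy is the difference between the separate, relaxed molecules of the two sides: what the product side has, less what the reactant side has; 298.15 K, every species an ideal gas at 1 atm.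

This step's reaction energy: -43.7 kcal/mol in electronic energy, -24.3 kcal/mol in free energy; the correction is +19.4 kcal/mol.

+16.1 kcal/mol is the entropy term by itself: two freely moving molecules have become one, which trades translation and rotation for vibration; beside the entropy term stands +3.3 kcal/mol of zero-point energy and thermal enthalpy.

Over 22,021 computed steps of every class in which two molecules become one (up to 28 non-hydrogen atoms), around a median of +18.1 kcal/mol, four in five of the corrections lie from +16.1 kcal/mol to +19.7 kcal/mol; a step of an unknown class can go by this: add 18.1 kcal/mol to its electronic reaction energy, give or take 2.0 kcal/mol. That count is mostly of cycloadditions, though, and a whole class of any kind can lie outside its margin, often at about 15 kcal/mol.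

In this one class 232 steps are counted: median correction +19.0 kcal/mol, four fifths of them between +17.4 kcal/mol and +19.8 kcal/mol; this step lies inside that range.

The class's rule gives a further step's reaction energy in free energy as its electronic reaction energy plus 19.0 kcal/mol, give or take 1.6 kcal/mol (how far that range reaches from its median); the margins told here describe the correction's spread, not the reaction energy's accuracy.

This step by the coarser rule: -25.6 kcal/mol, against -24.3 kcal/mol from the calculation, a gap of 1.3 kcal/mol, inside that rule's margin of 2.0 kcal/mol.

By the class's median, -43.7 kcal/mol plus 19.0 kcal/mol, the estimate for this step is -24.7 kcal/mol: a gap of 0.4 kcal/mol to the computed -24.3 kcal/mol, inside the class's margin of 1.6 kcal/mol; of the two the class's rule lands nearer.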